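In `COc1cccc[c:2]1/[CH:8]=[CH:7]/[C:3](=[OH+])[CH:1]=[CH2:9]`, C3 stands in the middle of the chain and carries an oxygen that bears a proton and, as drawn, the positive charge. On one side of C3 sits C1, doubly bonded to the terminal methylene carbon C9. On the other side sits C7, doubly bonded to C8, and C8 carries a benzene ring through C2, with a methoxy group on the ring carbon next to C2.

Which bond has to form? C9 and C8 are the two ends of the chain, and in `COc1cccc[c:2]1[C@H:8]1[CH2:9][CH+:1][C:3](O)=[CH:7]1` they are joined. C9-C8 forms, and a five-membered ring of C1, C3, C7, C8 and C9 closes. C9-C1 drops to a single bond, C7-C8 drops to a single bond, and C3-C7 rises to a double bond. As drawn, the positive charge now stands on C1, and the oxygen is a hydroxy group on C3. As drawn, from left to right, this step is a Nazarov cyclisation.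

Where do the structures of this path come from? The saddle point and the minima on both sides were optimised at B3LYP-D3(BJ)/def2-SVP, and every other level here is a single point on those structures. Unless something else is named, an energy here is an electronic energy at B3LYP-D3(BJ)/def2-SVP in the gas phase, and a barrier is counted from the minimum at the reactant end of the path. What, then, does a change of level do to the barrier of this one step, with the structures held fixed?

Take the basis set alone to begin with: in electronic energy in the gas phase, the change from B3LYP-D3(BJ)/def2-SVP to B3LYP-D3(BJ)/def2-TZVP//B3LYP-D3(BJ)/def2-SVP moves the barrier, counted from the minimum at the reactant end of the path, by 0.6 kcal/mol, which counts as about the same. For a change of the functional alone, in electronic energy in the gas phase, the change from B3LYP-D3(BJ)/def2-SVP to PBE0-D3(BJ)/def2-SVP//B3LYP-D3(BJ)/def2-SVP lowers the barrier, counted from the minimum at the reactant end of the path, by 4.2 kcal/mol. What of a level that differs in both functional and basis set? For the first of two such levels, in electronic energy in the gas phase, the change from B3LYP-D3(BJ)/def2-SVP to ωB97M-V/def2-TZVP//B3LYP-D3(BJ)/def2-SVP lowers the barrier, counted from the minimum at the reactant end of the path, by 3.4 kcal/mol. For the second, in electronic energy in the gas phase, the change from B3LYP-D3(BJ)/def2-SVP to ωB97X-D/6-311+G(d,p)//B3LYP-D3(BJ)/def2-SVP lowers the barrier, counted from the minimum at the reactant end of the path, by 3.2 kcal/mol.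

How high is the barrier at each level?  Keeping the structures of the saddle point and of the minima on both sides as B3LYP-D3(BJ)/def2-SVP gave them, the barrier in electronic energy above the minimum at the reactant end of the path in the gas phase is 25.4 kcal/mol at B3LYP-D3(BJ)/def2-SVP, 26.0 kcal/mol at B3LYP-D3(BJ)/def2-TZVP, 21.2 kcal/mol at PBE0-D3(BJ)/def2-SVP, 22.0 kcal/mol at ωB97M-V/def2-TZVP and 22.2 kcal/mol at ωB97X-D/6-311+G(d,p).

Does the level also change the energy between the two minima? For the closure of the ring, the calculation gives a reaction energy of 14.1 kcal/mol in electronic energy between the minima at the two ends of the path at B3LYP-D3(BJ)/def2-SVP in the gas phase. The change of basis set gives a reaction energy of 15.9 kcal/mol in electronic energy between the minima at the two ends of the path at B3LYP-D3(BJ)/def2-TZVP//B3LYP-D3(BJ)/def2-SVP in the gas phase. The change of functional gives a reaction energy of 6.9 kcal/mol in electronic energy between the minima at the two ends of the path at PBE0-D3(BJ)/def2-SVP//B3LYP-D3(BJ)/def2-SVP in the gas phase. The third single point comes out with a reaction energy of 9.6 kcal/mol in electronic energy between the minima at the two ends of the path at ωB97M-V/def2-TZVP//B3LYP-D3(BJ)/def2-SVP in the gas phase. The fourth comes out with a reaction energy of 9.2 kcal/mol in electronic energy between the minima at the two ends of the path at ωB97X-D/6-311+G(d,p)//B3LYP-D3(BJ)/def2-SVP in the gas phase.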